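The drawing `Fc1ccccc1[C:2]1=[CH:8][CH2:5][S:3][CH:7]=[CH:1]1>>Fc1ccccc1/[C:2]([CH:8]=[CH2:5])=[CH:1]/[CH:7]=[S:3]` asks for one bond to break, S3-C5, and for no new bond between atoms that stand apart. The ring as drawn has six atoms: S3, C5, C8, C2, C1 and C7. The frame reshuffles as well: S3-C7 rises to a double bond, C5-C8 rises to a double bond, C2-C1 rises to a double bond, C8-C2 drops to a single bond and C1-C7 drops to a single bond. C5, the methylene carbon of the ring, ends as the open end of a vinyl group, and S3 ends as the sulfur of a thiocarbonyl group on C7. The fluorophenyl group stays on C2.

The step drawn here, read from left to right, is a six-electron ring opening of a 2H-thiopyran, in which the bond from sulfur to the saturated ring carbon breaks, to an open-chain thiocarbonyl compound with a cis middle double bond.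

The calculation located the saddle point and the minima on both sides at B3LYP-D3(BJ)/def2-SVP in the gas phase. Anyone planning to handle this ring wants two answers. How high is the barrier to pulling S3 off C5? And what does that figure read at other levels on the same structures? Unless something else is named, barriers are counted from the reactant at its lowest located minimum and given in electronic energy, in the gas phase, at B3LYP-D3(BJ)/def2-SVP.

The structures now stay as they are, and only the energy is taken again, one single point at a time. Begin with the level that changes the basis set and leaves the dispersion term off. Set against B3LYP-D3(BJ)/def2-SVP, B3LYP/6-31G(d)//B3LYP-D3(BJ)/def2-SVP moves the barrier, counted from the reactant at its lowest located minimum, by 0.4 kcal/mol: the two values count as about the same; both barriers are in electronic energy in the gas phase. The next level keeps that basis set and adds the dispersion term. Set against B3LYP-D3(BJ)/def2-SVP, B3LYP-D3(BJ)/6-31G(d)//B3LYP-D3(BJ)/def2-SVP moves the barrier, counted from the reactant at its lowest located minimum, by 0.5 kcal/mol: the two values count as about the same; both barriers are in electronic energy in the gas phase.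

Now for the barriers themselves. In the calculation, level after level on the same structures (the saddle point and the minima on both sides, from B3LYP-D3(BJ)/def2-SVP), the barrier in electronic energy above the reactant at its lowest located minimum in the gas phase reads 23.2 kcal/mol at B3LYP-D3(BJ)/def2-SVP, 22.8 kcal/mol at B3LYP/6-31G(d) and 22.7 kcal/mol at B3LYP-D3(BJ)/6-31G(d).

Ring and open chain are the last thing to weigh. The step carries a reaction energy of 14.7 kcal/mol in electronic energy between the reactant and the product, each at its lowest located minimum at B3LYP-D3(BJ)/def2-SVP in the gas phase. The two single-point levels, taken in the same order, give a reaction energy of 12.0 kcal/mol in electronic energy between the reactant and the product, each at its lowest located minimum at B3LYP/6-31G(d)//B3LYP-D3(BJ)/def2-SVP in the gas phase and a reaction energy of 13.3 kcal/mol in electronic energy between the reactant and the product, each at its lowest located minimum at B3LYP-D3(BJ)/6-31G(d)//B3LYP-D3(BJ)/def2-SVP in the gas phase. Outside that comparison, ωB97M-V/def2-TZVP, which benchmarks usually find more accurate, gives this step a barrier of 31.4 kcal/mol and a reaction energy of +19.9 kcal/mol on the same geometries.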